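Start with what is drawn: `C[C:7](=[O:1])/[CH:9]=[C:4](/C(F)(F)F)[CH3:8]>>C/[C:7]([OH:1])=[CH:9]/[C:4](C(F)(F)F)=[CH2:8]`. What sits on the reacting atoms? C8 is a methyl carbon attached to C4, and C4 also carries the trifluoromethyl group. C4 is joined through C9 to the carbonyl carbon C7, which holds O1 and a methyl group of its own.

As drawn, from left to right, this step is a [1,5] sigmatropic shift of hydrogen from a methyl group, cis to the carbonyl group, to the oxygen of an enone or enal, giving a dienol.

So what must change? The H8-C8 bond breaks and the H8-O1 bond forms. C7-O1 drops to a single bond and C4-C9 drops to a single bond, while C9-C7 and C8-C4 each rise to a double bond.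

How high should the climb be? The forecaster reasoned that H8 would have to leave a strong carbon-hydrogen bond on what it mistook for an unactivated methyl group, though that methyl is in fact allylic, at the γ position of the enone. It thought the trifluoromethyl group on C4 would give little help. It expected the transfer across the planar system to be geometrically costly.

And the end point? The forecaster judged that trading a carbon-oxygen double bond and a carbon-hydrogen bond for a carbon-carbon double bond and an oxygen-hydrogen bond would be unfavorable. It thought the dienol would gain some conjugation. It expected the trifluoromethyl group on the internal carbon of the new terminal alkene to add a small destabilization, with the product lying above the reactant.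

Before any energy, you need the convention: the level is ωB97M-V/def2-TZVP//B3LYP-D3(BJ)/def2-SVP in the gas phase and the energies are given in electronic energy, unless something else is named; a barrier is counted from the reactant at its lowest located minimum.

The calculation places the saddle point at a barrier of 32.0 kcal/mol in electronic energy above the reactant at its lowest located minimum at ωB97M-V/def2-TZVP//B3LYP-D3(BJ)/def2-SVP in the gas phase. The blind forecast of 38.0 kcal/mol for the barrier in electronic energy above the reactant at its lowest located minimum at ωB97M-V/def2-TZVP//B3LYP-D3(BJ)/def2-SVP in the gas phase was 6.0 kcal/mol too high.

Does the kind of energy matter? With zero-point energy included, you read a barrier of 29.3 kcal/mol in electronic energy with zero-point energy above the reactant at its lowest located minimum at ωB97M-V/def2-TZVP//B3LYP-D3(BJ)/def2-SVP in the gas phase. Enthalpy comes next, with a barrier of 28.6 kcal/mol in enthalpy above the reactant at its lowest located minimum at ωB97M-V/def2-TZVP//B3LYP-D3(BJ)/def2-SVP in the gas phase. For the free energy, the computed value is a barrier of 29.9 kcal/mol in free energy (harmonic, 1 atm) above the reactant at its lowest located minimum at ωB97M-V/def2-TZVP//B3LYP-D3(BJ)/def2-SVP in the gas phase. What about the low modes? Their treatment yields a barrier of 29.9 kcal/mol in free energy (low modes after Grimme, 1 atm) above the reactant at its lowest located minimum at ωB97M-V/def2-TZVP//B3LYP-D3(BJ)/def2-SVP in the gas phase.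

The standard state says at which pressure or concentration each species is counted in a free energy. Change it, and you find a barrier of 29.9 kcal/mol in free energy (harmonic, 1 M) above the reactant at its lowest located minimum at ωB97M-V/def2-TZVP//B3LYP-D3(BJ)/def2-SVP in the gas phase. Change both settings, and you have a barrier of 29.9 kcal/mol in free energy (low modes after Grimme, 1 M) above the reactant at its lowest located minimum at ωB97M-V/def2-TZVP//B3LYP-D3(BJ)/def2-SVP in the gas phase.

What about a zero taken on the path itself? That zero yields a barrier of 32.1 kcal/mol in electronic energy above the minimum at the reactant end of the path at ωB97M-V/def2-TZVP//B3LYP-D3(BJ)/def2-SVP in the gas phase.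

Where does the step lead? You meet a reaction energy in electronic energy between the minima at the two ends of the path at B3LYP-D3(BJ)/def2-SVP in the gas phase that comes to 10.2 kcal/mol. The calculation also shows a reaction energy in electronic energy between the minima at the two ends of the path at ωB97M-V/def2-TZVP//B3LYP-D3(BJ)/def2-SVP in the gas phase that comes to 9.2 kcal/mol. Next stands a reaction energy in electronic energy between the separate, relaxed molecules of the two sides at ωB97M-V/def2-TZVP//B3LYP-D3(BJ)/def2-SVP in the gas phase that comes to 9.1 kcal/mol. The blind forecast of 12.0 kcal/mol for the reaction energy in electronic energy between the separate, relaxed molecules of the two sides at ωB97M-V/def2-TZVP//B3LYP-D3(BJ)/def2-SVP in the gas phase was 2.9 kcal/mol too high.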